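`[F:9][C:1][F:2].CC(C)(Cl)[C:6]#[CH:7]`

What happens when this carbene meets this alkyne, and how much can its barrier vary between two kinds of calculation?

Start with the groups at the reacting atoms, as drawn: C1 is the carbene carbon and carries two fluorine atoms, F9 and F2; C7 is the terminal carbon of the alkyne and carries a hydrogen; C6 is its inner carbon and carries a carbon with two methyl groups and a chlorine atom: `[F:9][C:1][F:2].CC(C)(Cl)[C:6]#[CH:7]>>CC(C)(Cl)[C:6]1=[CH:7][C@@:1]1([F:9])[F:2]`. The step drawn here, read from left to right, is an addition of a singlet carbene to an alkyne (a cyclopropene forms). Two bonds form, C1-C7 and C1-C6, both at the carbene carbon. The C7-C6 triple bond drops to a double bond. New in the product is a three-membered ring of C1, C6 and C7, with F9 and F2 both on C1, now a saturated ring carbon.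

Geometries from B3LYP-D3(BJ)/def2-SVP; on them electronic energies in the gas phase, barriers from the separated molecules. From B3LYP-D3(BJ)/def2-SVP to ωB97M-V/def2-TZVP this step's barrier goes from 5.6 kcal/mol to 12.0 kcal/mol: by +6.4 kcal/mol. In its class, 82 steps computed alike, the same change comes to +6.8 kcal/mol in the median and to between +5.7 kcal/mol and +7.5 kcal/mol in eight of ten: this step lies inside that span. What carries over to a next step computed alike is the barrier at B3LYP-D3(BJ)/def2-SVP plus the class's median, with an allowance of 1.1 kcal/mol, as an estimate of the barrier at ωB97M-V/def2-TZVP: of the steps counted, eight of ten or more bear that out. Taken as it is, this step's barrier at B3LYP-D3(BJ)/def2-SVP misses the one at ωB97M-V/def2-TZVP by 6.4 kcal/mol; adding the median gives 12.4 kcal/mol and leaves 0.4 kcal/mol: within the allowance. The 82 steps counted include this step.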